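Start with what sits around the reacting atoms in `C/[N:2]=[C:1](N)\[C:9](C)=[N:7]\N`. N2 is an imine nitrogen that carries a methyl group and is double-bonded to C1. C1 bears an amino group and is joined by a single bond to C9. C9 bears a methyl group and is double-bonded to N7, and N7 carries an amino group of its own. The chain N2, C1, C9, N7 therefore has a nitrogen at each end. In the product `C[n:2]1[n:7](N)[c:9](C)[c:1]1N` these two ends are joined, so a ring of four atoms closes. N7-N2 forms as the new bond. As drawn, the two carbon-nitrogen double bonds of the chain are given up and the double bond of the ring lies between the two carbons.

What would one expect from the structures alone? The forecaster reasoned that this is a four-electron ring closure of a diene-like chain, and it reasoned that such a closure is costly in itself. The forecaster argued that the new nitrogen-nitrogen bond is weak, and that the lone pairs on the two ends should repel as they meet. It thought that the open chain would give up its delocalization on closing. The forecaster inferred that the product should lie above the reactant, so that the transition state should look like the product. The forecaster pictured bond making and the shift of the double bonds as one single motion, so the path should have no second phase.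

Now follow the two nitrogen ends along the path. Two conventions are needed: barriers are counted from the minimum at the reactant end of the path; unless something else is named they are given in electronic energy, in the gas phase, at B3LYP-D3(BJ)/def2-SVP, and bond orders are Wiberg bond orders in the IAO basis.

The thing to watch is the gap between N7 and N2. The calculation gives a point on the way up where at 24% of the stretch of the path in which the bonds change the electronic energy at B3LYP-D3(BJ)/def2-SVP in the gas phase is 47.1 kcal/mol above the minimum at the reactant end of the path, with N7-N2 at 2.31 Å (bond order 0.20).

Where does the top lie? In the calculation the transition state comes at 61% of the stretch of the path in which the bonds change. On the position: the blind forecast that the transition state would be late does not hold: judged by how far the bond changes have come, the transition state is central.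

Next, look at the same pair of nitrogen atoms beyond the top, where at 74% of the stretch of the path in which the bonds change the electronic energy at B3LYP-D3(BJ)/def2-SVP in the gas phase is 56.7 kcal/mol above the minimum at the reactant end of the path, with N7-N2 at 1.86 Å (bond order 0.66). On the shape of the path: the blind forecast that the path would run in one stage holds: the path has a single stage.

How high is the climb? The calculation gives a barrier of 57.7 kcal/mol in electronic energy above the minimum at the reactant end of the path at B3LYP-D3(BJ)/def2-SVP in the gas phase. On the same geometries it also gives a barrier of 60.8 kcal/mol in electronic energy above the minimum at the reactant end of the path at ωB97M-V/def2-TZVP//B3LYP-D3(BJ)/def2-SVP in the gas phase. On the height: the blind forecast of 50.0 kcal/mol for the barrier in electronic energy above the minimum at the reactant end of the path at B3LYP-D3(BJ)/def2-SVP in the gas phase came out 7.7 kcal/mol too low.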